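The dipole `C/[N+:2]([CH2-:8])=[CH:4]\[C:3](C)=[O:1]` carries an acetyl group on C4 and a methyl group on N2, and its other end, C8, is a bare methylene end. The alkene `CC(=O)N[CH:6]=[CH2:7]` has an acetamido group on C6, and the alkene `C[CH:6]=[CH2:7]` has a methyl group in that same place. In both alkenes C7 is a bare methylene end. The reaction of the acetamido member is drawn as `C/[N+:2]([CH2-:8])=[CH:4]\[C:3](C)=[O:1].CC(=O)N[CH:6]=[CH2:7]>>CC(=O)N[C@H:6]1[CH2:8][N:2](C)[C@@H:4]([C:3](C)=[O:1])[CH2:7]1`. Two bonds form, C4-C7 and C8-C6, and C7-C6 and N2-C4 drop to single bonds. The one change between the members is the group on C6, and C6 is itself a reacting atom: it takes on the new bond C8-C6.

What should this group do to the barrier? The forecaster reasoned that the acetyl group on C4 would pull electron density out of the dipole and, probably mistakenly, that such a dipole would pair best with an electron-rich alkene; azomethine ylides like this one usually pair best with electron-poor alkenes. The lone pair of the amide nitrogen on C6 should conjugate into the alkene and raise its filled orbital strongly, while the methyl group should donate only weakly. The forecaster argued that this donation would enrich the alkene end C7 that bonds to C4. On that reasoning the acetamido member should have the lower barrier, and the forecaster guessed a definite size for the gap.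

Unless something else is named, barriers are counted from the separated molecules and given in electronic energy, in the gas phase, at ωB97M-V/def2-TZVP//B3LYP-D3(BJ)/def2-SVP. The blind forecast that the acetamido member would have the lower barrier holds: the barrier in electronic energy above the separated molecules at ωB97M-V/def2-TZVP//B3LYP-D3(BJ)/def2-SVP in the gas phase for the methyl member, 5.8 kcal/mol, is higher than that for the acetamido member, 4.3 kcal/mol. On the size of the gap, the blind forecast of 4.0 kcal/mol for the gap by which the acetamido member would lie below the other, both barriers taken in electronic energy above the separated molecules at ωB97M-V/def2-TZVP//B3LYP-D3(BJ)/def2-SVP in the gas phase, came out 2.5 kcal/mol too large.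

Set side by side, the barrier in electronic energy above the separated molecules at ωB97M-V/def2-TZVP//B3LYP-D3(BJ)/def2-SVP in the gas phase of the acetamido member lies 1.5 kcal/mol below that of the methyl member.

What do the two transition states look like? Start with C8-C6, the bond that C6 itself makes. C8-C6 at the transition state of the methyl member, 2.25 Å, is longer than that bond at the transition state of the acetamido member, 2.19 Å. The other new bond, C4-C7, ends on C7, the atom next to the one that carries the varied group. C4-C7 at the transition state of the methyl member, 2.46 Å, is longer than that bond at the transition state of the acetamido member, 2.41 Å.

How do the two new bonds compare inside each member? C4-C7 at the transition state of the methyl member, 2.46 Å, is longer than C8-C6, 2.25 Å, and C4-C7 at the transition state of the acetamido member, 2.41 Å, is longer than C8-C6, 2.19 Å.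

How far have the bonds come at that point? Bond orders are Wiberg bond orders in the IAO basis, at B3LYP-D3(BJ)/def2-SVP. The two members are about the same in the share of its change in bond order that C4-C7 has made and the share of its change in bond order that C8-C6 has made, all at the transition state. The transition state is early in both members.

Where does the step end? The reaction energy in electronic energy between the separate, relaxed molecules of the two sides at ωB97M-V/def2-TZVP//B3LYP-D3(BJ)/def2-SVP in the gas phase for the acetamido member, -58.4 kcal/mol, is higher than that for the methyl member, -60.8 kcal/mol.

A second pair of barriers remains. The barrier in electronic energy above the separated molecules at B3LYP-D3(BJ)/def2-SVP in the gas phase for the methyl member, 2.3 kcal/mol, and that for the acetamido member, 1.4 kcal/mol, are about the same.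

Does the C8-C6 distance at the transition state go along with the barrier in this pair?

In this pair the lower barrier in electronic energy above the separated molecules at ωB97M-V/def2-TZVP//B3LYP-D3(BJ)/def2-SVP in the gas phase goes with the shorter C8-C6 distance at the transition state.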